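`CC(C)[N+:3]([B-:7](F)(F)[CH2:2][CH:6]=[CH2:8])=[CH2:5]>>CC(C)[N:3]([B:7](F)F)[CH2:5][CH2:8][CH:6]=[CH2:2]`

`N#CC[N+:3]([B-:7](F)(F)[CH2:2][CH:6]=[CH2:8])=[CH2:5]>>N#CC[N:3]([B:7](F)F)[CH2:5][CH2:8][CH:6]=[CH2:2]`

As drawn, from left to right, either reaction is a transfer of the allyl group from boron to the imine carbon within the adduct of an allylborane with an imine, over a ring of six, giving an aminoborane.

One group on N3 separates the two structures: the isopropyl member carries an isopropyl group there, and the cyanomethyl member carries a cyanomethyl group, a methylene joined to a cyano group. Otherwise the starting molecules are drawn alike. In each, N3 is an imine nitrogen, double-bonded to the methylene carbon C5 and single-bonded to boron, B7. N3 bears the formal plus charge and B7 the formal minus charge. B7 also holds two fluorines and an allyl group, attached through C2, with the chain running on to C6 and the terminal carbon C8, and with C8-C6 drawn as the double bond.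

The same bonds change in both reactions. C8-C5 forms, joining the terminal allyl carbon to the imine carbon, and C2-B7 breaks. C6-C2 rises to a double bond, while C8-C6 and N3-C5 each drop to a single bond. The changed group sits directly on N3, an atom of the reacting ring, and its own bonds stay as drawn. Each product is an aminoborane with no formal charges: N3 holds its group, the boron with its two fluorines, and a chain running through C5, C8 and C6 to a terminal double bond at C2.

A barrier means, for both members, the height above the reactant at its lowest located minimum; the barriers are given in electronic energy, in the gas phase; no lower barrier is named where the two lie within 1.0 kcal/mol; one set of geometries, from B3LYP-D3(BJ)/def2-SVP, serves both levels.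

The isopropyl member's barrier stands at 7.1 kcal/mol and the cyanomethyl member's at 3.3 kcal/mol at B3LYP-D3(BJ)/def2-SVP; the gap is 3.8 kcal/mol, and the lower barrier is the cyanomethyl member's.

At B3LYP-D3(BJ)/def2-TZVP, the isopropyl member has a barrier of 8.8 kcal/mol and the cyanomethyl member one of 4.6 kcal/mol; the cyanomethyl member's is the lower by 4.2 kcal/mol.

Between B3LYP-D3(BJ)/def2-SVP and B3LYP-D3(BJ)/def2-TZVP the two barriers move by +1.7 kcal/mol (the isopropyl member) and +1.3 kcal/mol (the cyanomethyl member); the cyanomethyl member's barrier less the isopropyl member's makes a gap of -3.8 kcal/mol before the change and of -4.2 kcal/mol after, a move of 0.4 kcal/mol.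

Taking the counted pairs of the class together, 101 pairs of 97 reactions, a gap moves by 0.3 kcal/mol in the median where a barrier moves by 1.5 kcal/mol (sizes alone), and by 0.5 kcal/mol or less in eight pairs of ten; of the 71 pairs whose gap is called at B3LYP-D3(BJ)/def2-SVP, the order at B3LYP-D3(BJ)/def2-TZVP is the same in 66, the reverse in none and too close to call in 5; the count takes in this pair too.

For a further pair of this class, the gap at B3LYP-D3(BJ)/def2-TZVP is usually found within 0.5 kcal/mol of the gap at B3LYP-D3(BJ)/def2-SVP; a single barrier is another matter: its median move, 1.5 kcal/mol, is at least twice the gap's, 0.3 kcal/mol; none of these numbers says how accurate either level is.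

This pair's own move of the gap, 0.4 kcal/mol, lies within the 0.5 kcal/mol that covers eight cases of ten; the order of the two holds, with the cyanomethyl member the lower at B3LYP-D3(BJ)/def2-SVP as at B3LYP-D3(BJ)/def2-TZVP.

How often such an estimate holds was counted on some computed cases of the class; for further cases it may hold less often.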